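`c1cncc([C@@H:2]2[CH:8]=[CH:1][CH:3]=[CH:9]2)c1`

Let us start with the bonds. H2-C2 breaks and H2-C9 forms: the hydrogen on C2 passes to the neighbouring ring carbon C9. That is all that is made and broken as drawn. The remaining changes are in the two double bonds of the ring. C8-C1 drops to a single bond and C3-C9 drops to a single bond, while C2-C8 rises to a double bond and C1-C3 rises to a double bond. We write the reactant as `c1cncc([C@@H:2]2[CH:8]=[CH:1][CH:3]=[CH:9]2)c1` and the product as `c1cncc([C:2]2=[CH:8][CH:1]=[CH:3][CH2:9]2)c1`. In the reactant C2 carries both H2 and the pyridyl ring, and it lies between the two double bonds. In the product C2 is part of a double bond, still bears the pyridyl ring, and C9 has become the methylene carbon.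

The saddle point and the minima on both sides were optimised at B3LYP-D3(BJ)/def2-SVP; every other level is a single point on those geometries. What we want to know is this: how high is the barrier for moving H2, and how far does the answer differ from one level to another? Before any energy goes on the board we fix the convention: what follows is electronic energy at B3LYP-D3(BJ)/def2-SVP in the gas phase wherever nothing else is named, with each barrier counted from the reactant at its lowest located minimum.

We take the shifts before the barriers, one level after another. To begin our row, in electronic energy in the gas phase, the change from B3LYP-D3(BJ)/def2-SVP to B3LYP/6-31G(d)//B3LYP-D3(BJ)/def2-SVP raises the barrier, counted from the reactant at its lowest located minimum, by 1.8 kcal/mol. Turning to the next level on the board, in electronic energy in the gas phase, the change from B3LYP-D3(BJ)/def2-SVP to PBE0-D3(BJ)/def2-SVP//B3LYP-D3(BJ)/def2-SVP lowers the barrier, counted from the reactant at its lowest located minimum, by 2.6 kcal/mol. At the end of the row, in electronic energy in the gas phase, the change from B3LYP-D3(BJ)/def2-SVP to PBE0-D3(BJ)/def2-TZVP//B3LYP-D3(BJ)/def2-SVP lowers the barrier, counted from the reactant at its lowest located minimum, by 1.8 kcal/mol.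

Now the reaction energies, which belong in a paragraph of their own. At the geometry's own level the calculation gives a reaction energy in electronic energy between the separate, relaxed molecules of the two sides at B3LYP-D3(BJ)/def2-SVP in the gas phase that comes to -7.2 kcal/mol. For the last level in our row we write down a reaction energy in electronic energy between the separate, relaxed molecules of the two sides at PBE0-D3(BJ)/def2-TZVP//B3LYP-D3(BJ)/def2-SVP in the gas phase that comes to -6.7 kcal/mol.

What remains are the barriers themselves, written out side by side for this one saddle point: on the geometries optimised at B3LYP-D3(BJ)/def2-SVP, the saddle point's and those of the minima on both sides, the barrier in electronic energy above the reactant at its lowest located minimum in the gas phase comes to 23.5 kcal/mol at B3LYP-D3(BJ)/def2-SVP, 25.3 kcal/mol at B3LYP/6-31G(d), 24.5 kcal/mol at M06-2X/6-31G(d), 20.9 kcal/mol at PBE0-D3(BJ)/def2-SVP and 21.7 kcal/mol at PBE0-D3(BJ)/def2-TZVP.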